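Let us start with what is drawn. The reactant is `C=[C:2]([C:4](C)=O)/[CH:3]=[CH:6]\O`. C2 carries a terminal methylene group, the acetyl carbon C4 and the vinyl carbon C3. C3 is joined by a double bond to C6, and C6 bears the hydroxyl group. C4 itself has a methyl group and the carbonyl oxygen. The product is `C=[C:2]=[CH:3][C@H:6](O)[C:4](C)=O`: here the acetyl group sits on C6, which is now a saturated carbon with hydroxyl and hydrogen on it, and C2 stands in the middle of an allene.

What has to happen, then? C4-C2 breaks and C4-C6 forms. C2-C3 rises to a double bond and C6-C3 drops to a single bond. The reacting atoms C2, C3, C6 and C4 make a ring of four atoms at the transition state.

Before we look at any number, let us write down what a forecaster expected from these drawings alone. The forecaster reasoned that the acetyl group could not simply slide across as a plain sigma-bound carbon, so it expected the migrating group to be only weakly bound between its two termini. It reasoned that the hydroxyl group on C6 would support positive character there, and that the carbonyl group would support negative character on the leaving fragment. This push and pull should make the climb cheaper than for a plain acyl shift, the forecaster thought. It expected the saddle point to be reached mainly by stretching the old bond, so that C4-C2 would change before C4-C6. The forecaster judged that the allene would make the product no great gain, so the transition state should be central. It expected one saddle with no minimum in between, and thus a path in one stage.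

Now we walk along the path. Two conventions go on the board: barriers are counted from the minimum at the reactant end of the path; unless something else is named they are given in electronic energy, in the gas phase, at B3LYP-D3(BJ)/def2-SVP, and bond orders are Wiberg bond orders in the IAO basis.

We stop where C4 still sits close to C2 and watch both of its contacts: at 48% of the stretch of the path in which the bonds change the electronic energy at B3LYP-D3(BJ)/def2-SVP in the gas phase is 67.8 kcal/mol above the minimum at the reactant end of the path, with C4-C6 at 2.14 Å (bond order 0.21), C4-C2 at 1.70 Å (0.79).

What is the top of the climb? The path's own summit comes out as an 87.1 kcal/mol barrier in electronic energy above the minimum at the reactant end of the path at B3LYP-D3(BJ)/def2-SVP in the gas phase. Beside it we note an 84.1 kcal/mol barrier in electronic energy above the minimum at the reactant end of the path at ωB97M-V/def2-TZVP//B3LYP-D3(BJ)/def2-SVP in the gas phase. On the height, the blind forecast of 32.0 kcal/mol for the barrier in electronic energy above the minimum at the reactant end of the path at B3LYP-D3(BJ)/def2-SVP in the gas phase lies 55.1 kcal/mol under the calculated value.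

Where does that summit lie among the bond changes? The blind forecast that the transition state would be central holds: judged by how far the bond changes have come, the transition state is central.

Next we look at the product end, again at the two contacts of C4: at 97% of the stretch of the path in which the bonds change the electronic energy at B3LYP-D3(BJ)/def2-SVP in the gas phase is 49.3 kcal/mol above the minimum at the reactant end of the path, with C4-C6 at 1.59 Å (bond order 0.89), C4-C2 at 2.33 Å (0.08).

Now the sequence of the two bonds to C4. The blind forecast that C4-C2 would change before C4-C6 along the path stays open: the calculation does not settle it.

That leaves the form of the path as a whole: the forecast that the path would run in one stage holds: along the path the bonds change in one stage.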